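In `C1COC([CH2:3][OH:8])O1.C[C:1](CF)=[O:9]>>C1COC([CH:3]=[O:8])O1.C[C@H:1](CF)[OH:9]`, two bonds have to be made and two broken: H3-C1 and H8-O9 form, H3-C3 and O8-H8 break. C3-O8 rises to a double bond, and C1-O9 drops to a single bond. The alcohol `[OH:8][CH2:3]C1OCCO1` carries its hydroxymethyl group on a five-membered ring with two oxygen atoms. The ketone `C[C:1](=[O:9])CF` carries a methyl group and a fluoromethyl group on its carbonyl carbon. Both moving hydrogens leave the alcohol: H3 ends on C1 and the former H8 on O9. The step drawn here, read from left to right, is an uncatalysed transfer of two hydrogens from an alcohol to a carbonyl group.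

How high does the saddle point of this step lie, and how far does that number differ from level to level? What does the reaction energy come to at each level? The saddle point and the minima on both sides were optimised at B3LYP-D3(BJ)/def2-SVP, and every other level here is a single point on those geometries. Here the level is B3LYP-D3(BJ)/def2-SVP in the gas phase, energies are told in electronic energy and a barrier is measured from the separated molecules, save where something else is named. On this footing the calculation gives a 20.7 kcal/mol barrier at B3LYP-D3(BJ)/def2-SVP in the gas phase, in electronic energy, above the separated molecules. The two sides of the step stand apart by a reaction energy of 8.0 kcal/mol at B3LYP-D3(BJ)/def2-SVP in the gas phase, in electronic energy, between the separate, relaxed molecules of the two sides.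

What happens when the basis set alone is changed? That is the case of B3LYP-D3(BJ)/def2-TZVP, which yields a 26.8 kcal/mol barrier at B3LYP-D3(BJ)/def2-TZVP//B3LYP-D3(BJ)/def2-SVP in the gas phase, in electronic energy, above the separated molecules. As a shift, from B3LYP-D3(BJ)/def2-SVP to B3LYP-D3(BJ)/def2-TZVP//B3LYP-D3(BJ)/def2-SVP the barrier, counted from the separated molecules, rises by 6.1 kcal/mol; both barriers are in electronic energy in the gas phase. The two sides of the step now have a reaction energy of 7.3 kcal/mol at B3LYP-D3(BJ)/def2-TZVP//B3LYP-D3(BJ)/def2-SVP in the gas phase, in electronic energy, between the separate, relaxed molecules of the two sides.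

Another basis set again comes with B3LYP/6-31G(d), and the single point there has a 29.9 kcal/mol barrier at B3LYP/6-31G(d)//B3LYP-D3(BJ)/def2-SVP in the gas phase, in electronic energy, above the separated molecules. Put as a shift, from B3LYP-D3(BJ)/def2-SVP to B3LYP/6-31G(d)//B3LYP-D3(BJ)/def2-SVP the barrier, counted from the separated molecules, rises by 9.2 kcal/mol; both barriers are in electronic energy in the gas phase. Beside that barrier stands a reaction energy of 7.5 kcal/mol at B3LYP/6-31G(d)//B3LYP-D3(BJ)/def2-SVP in the gas phase, in electronic energy, between the separate, relaxed molecules of the two sides.

What of other functionals on def2-TZVP? The first is PBE0-D3(BJ)/def2-TZVP, where the computed saddle point has a 24.1 kcal/mol barrier at PBE0-D3(BJ)/def2-TZVP//B3LYP-D3(BJ)/def2-SVP in the gas phase, in electronic energy, above the separated molecules. Here, from B3LYP-D3(BJ)/def2-SVP to PBE0-D3(BJ)/def2-TZVP//B3LYP-D3(BJ)/def2-SVP the barrier, counted from the separated molecules, rises by 3.4 kcal/mol; both barriers are in electronic energy in the gas phase. The step as a whole comes with a reaction energy of 7.7 kcal/mol at PBE0-D3(BJ)/def2-TZVP//B3LYP-D3(BJ)/def2-SVP in the gas phase, in electronic energy, between the separate, relaxed molecules of the two sides.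

Next is ωB97X-D/def2-TZVP, which assigns the same saddle point a 29.9 kcal/mol barrier at ωB97X-D/def2-TZVP//B3LYP-D3(BJ)/def2-SVP in the gas phase, in electronic energy, above the separated molecules. For this single point, from B3LYP-D3(BJ)/def2-SVP to ωB97X-D/def2-TZVP//B3LYP-D3(BJ)/def2-SVP the barrier, counted from the separated molecules, rises by 9.2 kcal/mol; both barriers are in electronic energy in the gas phase. Its figure for the two sides is a reaction energy of 7.6 kcal/mol at ωB97X-D/def2-TZVP//B3LYP-D3(BJ)/def2-SVP in the gas phase, in electronic energy, between the separate, relaxed molecules of the two sides.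

The remaining level is ωB97M-V/def2-TZVP, with a 30.5 kcal/mol barrier at ωB97M-V/def2-TZVP//B3LYP-D3(BJ)/def2-SVP in the gas phase, in electronic energy, above the separated molecules. In this last case, from B3LYP-D3(BJ)/def2-SVP to ωB97M-V/def2-TZVP//B3LYP-D3(BJ)/def2-SVP the barrier, counted from the separated molecules, rises by 9.8 kcal/mol; both barriers are in electronic energy in the gas phase. The two sides of the step end with a reaction energy of 7.2 kcal/mol at ωB97M-V/def2-TZVP//B3LYP-D3(BJ)/def2-SVP in the gas phase, in electronic energy, between the separate, relaxed molecules of the two sides.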